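`Clc1ccc([N:7]=[N+:8]=[N-:4])cc1.C/[CH:5]=[CH:6]/C=O>>C[C@@H:5]1[N:7](c2ccc(Cl)cc2)[N:8]=[N:4][C@H:6]1C=O`

`C[Si](C)(C)[N:7]=[N+:8]=[N-:4].C/[CH:5]=[CH:6]/C=O>>C[Si](C)(C)[N:7]1[N:8]=[N:4][C@H:6](C=O)[C@H:5]1C`

Taken from left to right as drawn, each of the two reactions is a 1,3-dipolar cycloaddition of an azide to an alkene.

A single group separates the two cases: N7 carries a 4-chlorophenyl group in the 4-chlorophenyl member and a trimethylsilyl group in the trimethylsilyl member. On the left-hand side of each reaction stand two separate molecules. One is an azide, a chain of the three nitrogen atoms N7, N8 and N4, with a formal positive charge on N8 and a formal negative charge on N4. The other, the same in both members, is an alkene whose double bond C5-C6 has a methyl group on C5 and an aldehyde group on C6. On the right-hand side of each reaction stands one molecule, a five-membered ring of N7, N8, N4, C6 and C5, free of formal charges. The right-hand side has two bonds that the left-hand side lacks: N7-C5 and N4-C6. No link between two atoms is gone altogether; C5-C6 drops to a single bond, and N7-N8 drops to a single bond. The changed group stands directly on an atom whose bonds change, on both sides of each reaction: on the azide end N7 on the left, on the ring nitrogen N7 on the right. In the trimethylsilyl member a silicon atom is bonded to N7, and three methyl groups are bonded to that silicon. In the 4-chlorophenyl member a carbon atom of the phenyl ring is bonded to N7, and the chlorine stands on the ring carbon para to it.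

Structures are not part of the comparison: reactants and products are the gas-phase ones in both media; both reaction energies are defined alike: the difference between the separate, relaxed molecules of the two sides, with the left-hand side subtracted; only the medium changes; the reaction energies stay electronic and at B3LYP-D3(BJ)/def2-SVP; reaction energies are ranked with their signs, the more negative being the lower, and not ranked at 1.0 kcal/mol or less apart.

The reaction energies in the gas phase are -23.4 kcal/mol (the 4-chlorophenyl member) and -17.3 kcal/mol (the trimethylsilyl member): the 4-chlorophenyl member is lower in reaction energy by 6.1 kcal/mol.

For the reaction energy in a conductor-like polarizable continuum model of acetonitrile the calculation returns -23.4 kcal/mol for the 4-chlorophenyl member and -16.6 kcal/mol for the trimethylsilyl member: a difference of 6.8 kcal/mol, and the 4-chlorophenyl member lies lower.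

The trimethylsilyl member's reaction energy less the 4-chlorophenyl member's equals the energy of an exchange on paper, in which the trimethylsilyl member's reaction runs forwards and the 4-chlorophenyl member's backwards.

Between the gas phase and the conductor-like model of acetonitrile the shifts in reaction energy are 0.0 kcal/mol for the 4-chlorophenyl member, +0.7 kcal/mol for the trimethylsilyl member; the difference was +6.1 kcal/mol and becomes +6.8 kcal/mol: a change of 0.7 kcal/mol.

For 837 counted pairs from 758 reactions of the class, by size, reaction energies shift by 1.0 kcal/mol in the median and differences change by 0.5 kcal/mol; eight in ten differences change by no more than 1.3 kcal/mol; a lower member is named in the gas phase in 574 pairs; in the conductor-like model of acetonitrile that member stays lower in 505, gives way in 8, and the call is too close in 61; the pairs counted for the class include this pair.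

If a pair is a new one of this class, the difference in the gas phase is kept as the estimate in the conductor-like model of acetonitrile, with 1.3 kcal/mol either way covering eight cases out of ten; of the 574 ranked pairs the ranking survives in 505; one reaction energy alone shifts by 1.0 kcal/mol in the median, at least double the 0.5 kcal/mol of a difference; whether the continuum model is right in itself, these counts do not say.

This pair's own difference changes by 0.7 kcal/mol between the two settings, within the rule's 1.3 kcal/mol; the ranking is the same both times: the 4-chlorophenyl member lies lower in the gas phase and in the conductor-like model of acetonitrile.

How often such an estimate holds was counted on some computed cases of the class; for further cases it may hold less often.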